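`C[C@H:5]1[CH:1]=[C:8](c2ccc(F)cc2)[CH2:2][S:6]1(=O)=O`

C5 carries a methyl group and one hydrogen, and it is bonded to S6 and to C1. C2 is a methylene end, bonded to S6 and to C8. C8 carries the fluorophenyl group and C1 carries one hydrogen; these two atoms share the double bond of the ring. S6 carries two oxygen atoms. The reactant `C[C@H:5]1[CH:1]=[C:8](c2ccc(F)cc2)[CH2:2][S:6]1(=O)=O` is a ring of five atoms.

As drawn, the step is `C[C@H:5]1[CH:1]=[C:8](c2ccc(F)cc2)[CH2:2][S:6]1(=O)=O>>C/[CH:5]=[CH:1]\[C:8](c1ccc(F)cc1)=[CH2:2].O=[S:6]=O`. The step drawn here, read from left to right, is a cheletropic loss of sulfur dioxide from a 3-sulfolene to a diene. Two bonds break, C5-S6 and C2-S6. C5-C1 rises to a double bond, C8-C2 rises to a double bond, and C1-C8 drops to a single bond.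

What should these structures lead one to expect? The forecaster pictured a single transition state joining reactant and product. It expected the path to run in one stage. The forecaster reasoned that the methyl group on C5 would make C5-S6 the weaker of the two bonds to sulfur. It expected C5-S6 to lengthen ahead of C2-S6. The forecaster argued that bond breaking and pi-bond formation would be roughly balanced at the saddle point. The transition state should then sit about midway between reactant and product. The forecaster inferred the height of the barrier from two strong carbon-sulfur bonds lost against conjugation only partly gained at the saddle point.

Now the calculation. Barriers are counted from the minimum at the reactant end of the path; unless something else is named they are given in electronic energy, in the gas phase, at B3LYP-D3(BJ)/def2-SVP. The charges are IAO charges and the bond orders are of Wiberg's kind, in the IAO basis. The bonds to watch are C5-S6 and C2-S6. 2% into the stretch of the path in which the bonds change, the electronic energy at B3LYP-D3(BJ)/def2-SVP in the gas phase stands at 8.5 kcal/mol above the minimum at the reactant end of the path; C5-S6 is 1.94 Å long (bond order 0.67), C2-S6 is 1.84 Å long (0.73).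

Where does the transition state lie? The transition state lies at 53% of the stretch of the path in which the bonds change. On the position of that point, the blind forecast that the transition state would be central holds: judged by how far the bond changes have come, the transition state is central. Back to C5-S6 and C2-S6 at that point. 53% into the stretch of the path in which the bonds change, the electronic energy at B3LYP-D3(BJ)/def2-SVP in the gas phase stands at 23.6 kcal/mol above the minimum at the reactant end of the path; C5-S6 is 2.52 Å long (bond order 0.24), C2-S6 is 2.16 Å long (0.44). The point at 53% of that stretch is not the path's end: its energy stands 19.3 kcal/mol above the minimum at the product end of the path. The calculation gives a reaction energy in electronic energy between the minima at the two ends of the path at B3LYP-D3(BJ)/def2-SVP in the gas phase that comes to 4.3 kcal/mol.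

How high is the barrier? The climb comes out as a barrier of 23.6 kcal/mol in electronic energy above the minimum at the reactant end of the path at B3LYP-D3(BJ)/def2-SVP in the gas phase. Beside it stands a barrier of 38.0 kcal/mol in electronic energy above the minimum at the reactant end of the path at ωB97M-V/def2-TZVP//B3LYP-D3(BJ)/def2-SVP in the gas phase. The blind forecast of 32.0 kcal/mol for the barrier in electronic energy above the minimum at the reactant end of the path at B3LYP-D3(BJ)/def2-SVP in the gas phase lies 8.4 kcal/mol over the calculated value.

Do C5-S6 and C2-S6 change together or one after the other? C5-S6 reaches half of its change at 41% of the stretch of the path in which the bonds change, and C2-S6 reaches half of its change at 57% of that stretch. At the transition state, C2-S6 is less advanced than C5-S6. Now the sequence itself. The blind forecast that C5-S6 would change before C2-S6 along the path has the numbers leaning its way: they put C5-S6 ahead, though not by enough on every measure for a firm call.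

There remains the shape of the path. The forecast that the path would run in one stage holds: the path runs in one stage. B3LYP-D3(BJ)/def2-SVP puts this step's reaction energy too low: on the same geometries ωB97M-V/def2-TZVP gives +16.2 kcal/mol.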